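`COC(=O)O[CH:5]=[C:8](C)C` carries a hydrogen and the oxygen of a methyl carbonate group on C5, and two methyl groups on C8, with a double bond between these two carbons. C8 has no hydrogen of its own. In `[CH:3]#[N+:7][S-:6]`, C3 bears one hydrogen and is triply bonded to N7, which has a formal positive charge; S6, at the other end of the chain, has a formal negative charge. The two ends of this chain differ, and so do the two carbons of the alkene. The step as drawn joins C3 to C5, the carbon with the oxygen, and S6 to C8, the carbon with the two methyl groups: `[CH:3]#[N+:7][S-:6].COC(=O)O[CH:5]=[C:8](C)C>>COC(=O)O[C@@H:5]1[CH:3]=[N:7][S:6][C:8]1(C)C`.

As drawn, from left to right, this step is a 1,3-dipolar cycloaddition of a nitrile sulfide to an alkene.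

Two bonds form, C3-C5 and S6-C8, and the atoms C5, C3, N7, S6 and C8 close a ring of five atoms. In the drawing, C5-C8 drops to a single bond and C3-N7 drops to a double bond. C3 keeps its hydrogen, and S6 ends up joined to N7 and C8. The carbonate group is attached to the ring through one oxygen, and its carbonyl and methoxy parts lie outside the ring. The product as drawn carries no formal charges, so the positive charge on N7 and the negative charge on S6 are gone.

What remains open concerns the energies along the path and the distances between the reacting atoms. The level is B3LYP-D3(BJ)/def2-SVP in the gas phase and the energies are given in electronic energy, unless something else is named; a barrier is counted from the complex of the two partners. Bond orders are Wiberg bond orders in the IAO basis. Along the path the bonds change in one stage.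

Where does the transition state lie? The transition state lies at 28% of the stretch of the path in which the bonds change. The atoms to watch on the climb are C3 with C5 and S6 with C8: at 24% of the stretch of the path in which the bonds change the electronic energy at B3LYP-D3(BJ)/def2-SVP in the gas phase is 17.6 kcal/mol above the complex of the two partners, with C3-C5 at 2.22 Å (bond order 0.27), S6-C8 at 2.88 Å (0.19).

How far have the two forming bonds come at the transition state? The two forming bonds have made 29% of their change in bond order at the transition state, on average: by that measure (under 40% early, over 60% late) it is early; where it lies on the way, in per cent of the stretch, is another measure.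

How high is the barrier? The path carries a 17.8 kcal/mol barrier in electronic energy above the complex of the two partners at B3LYP-D3(BJ)/def2-SVP in the gas phase. Beside it stands a 20.7 kcal/mol barrier in electronic energy above the complex of the two partners at ωB97M-V/def2-TZVP//B3LYP-D3(BJ)/def2-SVP in the gas phase.

What do C3-C5 and S6-C8 look like on the far side of the barrier? In the calculation, at 97% of the stretch of the path in which the bonds change the electronic energy at B3LYP-D3(BJ)/def2-SVP in the gas phase is 20.2 kcal/mol below the complex of the two partners, with C3-C5 at 1.53 Å (bond order 0.97), S6-C8 at 2.18 Å (0.82).

The point at 97% of that stretch is not the path's end: its energy stands 11.3 kcal/mol above the minimum at the product end of the path. The calculation gives a reaction energy in electronic energy between the minima at the two ends of the path at B3LYP-D3(BJ)/def2-SVP in the gas phase that comes to -31.5 kcal/mol. B3LYP-D3(BJ)/def2-SVP puts this step's reaction energy too high: on the same geometries ωB97M-V/def2-TZVP gives -41.3 kcal/mol.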